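`c1(c[c:3]([NH:6][C:7]([C@@H:1](C)n2c(cnc2C)[N+](=O)[O-])=[O:5])[cH:2]cc1)O`

I begin with what sits around the moving bond. C7 holds O5 and C1, and C1 holds a methyl group and a nitroimidazole ring. The nitro group sits on the imidazole carbon next to the ring nitrogen bonded to C1. N6 holds H6 and C3 of a benzene ring that carries a hydroxyl group. Here is the molecule: `c1(c[c:3]([NH:6][C:7]([C@@H:1](C)n2c(cnc2C)[N+](=O)[O-])=[O:5])[cH:2]cc1)O` I read the moving part straight off it: C7-N6. The motion is a rotation about the bond from carbon to nitrogen of an N-aryl amide. H6 and C3 trade places: H6 is on the side of O5 at the start, C3 at the end. The origin of both energies and geometries is OrbMol v2 (a neural network potential).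

The forecaster saw the structures, the kind of step and a remark on the starting form, and no number. It placed C3 at the start toward the crowded C1, a cis-type amide whose ring had to turn out of the amide plane. It took the end, with C3 beside O5, for the usual trans-type anilide, with the ring lying almost flat, the hydrogen on C2 touching O5 weakly and H6 free to reach a nitro oxygen or the imidazole ring nitrogen. The end was therefore put clearly lower, by the normal preference plus relief of crowding and a weak hydrogen bond. The barrier was traced to breaking the overlap of the nitrogen lone pair with the carbonyl, a cost that the competing aryl group reduced and the electron-poor C1 increased a little. Part of the strain was already paid at the upper minimum, which trimmed the climb further. At the saddle point C7-N6 was thought to lose its partial double-bond character and stretch, with N6 pyramidalised.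

Now I open the calculation. The scale is gas-phase electronic energy, from the starting form. I find a 10.4 kcal/mol barrier. The path started from a single starting conformer. For the barrier the forecast came to 14.5 kcal/mol, 4.1 kcal/mol too high. The end lies 4.1 kcal/mol below the start. The guess of -4.0 kcal/mol for the end minus the start turned out 0.1 kcal/mol too high. I also read off a barrier of 14.5 kcal/mol for the way back. OrbMol v2 imitates ωB97M-V/def2-TZVPD.

Now the geometry. C7-N6 measures 1.43 Å at the saddle, against 1.37 Å at the start and 1.36 Å at the end. The forecast of 1.44 Å for the axis at the saddle point proved 0.01 Å too long. I look around it. The angle sum at N6 moves from 359° through about 345° in the transition state to 358°. C7-C1 passes from 1.54 Å at the start to 1.53 Å at the transition state and to 1.54 Å at the end. I keep going. N6-C3 turns as well on the way: the departure from flat about N6-C3 passes from about 50° at the start to about 25° in the transition state and to about 20° at the end. Next, the path itself. At the start the dihedral angle O5-C7-N6-H6 is about 5°, at the transition state 68°, at the end about 170°. The torsion angle O5-C7-N6-C3 moves from about -160° at the start to -67° in the transition state and to about 5° at the end. I can picture it now. At the transition state both groups on N6 lean toward O5, one on each face of the carbonyl plane. I stop here. Just one of the two ways over the top was calculated.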